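Start with what the two drawings show. In `c1ccc([CH:5]=[N+:3]=[N-:7])cc1` the carbon C5 carries a phenyl ring and a hydrogen and is tied to N3, which bears the formal positive charge; the end nitrogen N7 bears the negative one. In `NC(=O)[CH:6]=[CH2:8]` the alkene carbon C6 carries the primary amide group, while C8 is a plain methylene end. The product `NC(=O)[C@@H:6]1[N:7]=[N:3][C@H:5](c2ccccc2)[CH2:8]1` is a five-membered ring in which C5 is joined to C8 and N7 to C6. Two bonds are made: C5-C8 forms and N7-C6 forms. The alkene bond C8-C6 drops to a single bond, and so does C5-N3. The phenyl group and the amide group end up on the two ring carbons that flank the nitrogen pair, with the methylene carbon C8 between them.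

At the saddle point the reacting atoms form a ring of five atoms, and the calculation labels the amide carbonyl group s-cis to the reacting alkene bond C8-C6. The saddle point and the minima on both sides were optimised at B3LYP-D3(BJ)/def2-SVP; every other level is a single point on those geometries.

How high is the barrier for bringing the two molecules into that ring, and how much energy does ring closure give back? How far does the answer depend on the level named beside it? A word on bookkeeping: energies are given in electronic energy at B3LYP-D3(BJ)/def2-SVP in the gas phase, unless something else is named, and a barrier is counted from the separated molecules.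

At the geometry's own level the climb comes out as a 4.8 kcal/mol barrier in electronic energy above the separated molecules at B3LYP-D3(BJ)/def2-SVP in the gas phase. The ring closure itself comes with a reaction energy of -32.2 kcal/mol in electronic energy between the separate, relaxed molecules of the two sides at B3LYP-D3(BJ)/def2-SVP in the gas phase.

Now the other levels, one name at a time. The single point beside it yields a 7.8 kcal/mol barrier in electronic energy above the separated molecules at B3LYP-D3(BJ)/def2-TZVP//B3LYP-D3(BJ)/def2-SVP in the gas phase. Set against the starting value, in electronic energy in the gas phase, the change from B3LYP-D3(BJ)/def2-SVP to B3LYP-D3(BJ)/def2-TZVP//B3LYP-D3(BJ)/def2-SVP raises the barrier, counted from the separated molecules, by 2.9 kcal/mol. The next calculation finds an 11.5 kcal/mol barrier in electronic energy above the separated molecules at B3LYP/6-31G(d)//B3LYP-D3(BJ)/def2-SVP in the gas phase. For this level, in electronic energy in the gas phase, the change from B3LYP-D3(BJ)/def2-SVP to B3LYP/6-31G(d)//B3LYP-D3(BJ)/def2-SVP raises the barrier, counted from the separated molecules, by 6.6 kcal/mol. Then comes a 6.4 kcal/mol barrier in electronic energy above the separated molecules at M06-2X/6-31G(d)//B3LYP-D3(BJ)/def2-SVP in the gas phase. Here in electronic energy in the gas phase, the change from B3LYP-D3(BJ)/def2-SVP to M06-2X/6-31G(d)//B3LYP-D3(BJ)/def2-SVP raises the barrier, counted from the separated molecules, by 1.6 kcal/mol. Its ring closure is computed with a reaction energy of -41.2 kcal/mol in electronic energy between the separate, relaxed molecules of the two sides at M06-2X/6-31G(d)//B3LYP-D3(BJ)/def2-SVP in the gas phase.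

Two levels remain. One of them has an 8.3 kcal/mol barrier in electronic energy above the separated molecules at ωB97X-D/6-311+G(d,p)//B3LYP-D3(BJ)/def2-SVP in the gas phase. The other has a 10.5 kcal/mol barrier in electronic energy above the separated molecules at ωB97X-D/def2-TZVP//B3LYP-D3(BJ)/def2-SVP in the gas phase. For that last entry, in electronic energy in the gas phase, the change from B3LYP-D3(BJ)/def2-SVP to ωB97X-D/def2-TZVP//B3LYP-D3(BJ)/def2-SVP raises the barrier, counted from the separated molecules, by 5.7 kcal/mol.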